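`N[O:3][C:4](=[O:2])/[CH:1]=[CH:6]/N`

Notes to self on the shift of the aminooxy group. Bonds to track: C6-O3 forms and C4-O3 breaks, while C1-C6 drops to a single bond and C4-C1 rises to a double bond. O3 leaves the acyl carbon C4 and lands on C6, and what remains of the acyl end is a ketene. Four of the labelled atoms, O3, C4, C1 and C6, make the ring at the transition state; O2 stays outside it.

The pair: `N[O:3][C:4](=[O:2])/[CH:1]=[CH:6]/N>>N[O:3][CH:6](N)[CH:1]=[C:4]=[O:2]` for the amino member and `C/[CH:6]=[CH:1]/[C:4](=[O:2])[O:3]N>>C[C@@H:6]([O:3]N)[CH:1]=[C:4]=[O:2]` for the methyl member. The one change is the group on C6, the very atom that receives O3. Questions to keep open: what does the swap do to the barrier, what does it do to the two bonds of O3 at the transition state, and where does charge sit on C6 and O3?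

Convention for the energies: what follows is electronic energy at ωB97M-V/def2-TZVP on geometries from B3LYP-D3(BJ)/def2-SVP in the gas phase wherever nothing else is named, with each barrier counted from the minimum at the reactant end of the path. On the barrier, the calculation finds that going from the methyl member to the amino member lowers the barrier in electronic energy above the minimum at the reactant end of the path at ωB97M-V/def2-TZVP//B3LYP-D3(BJ)/def2-SVP in the gas phase by 12.5 kcal/mol, from 58.5 kcal/mol to 46.0 kcal/mol.

Now the transition states. For the bookkeeping, charges are IAO charges and bond orders are Wiberg bond orders in the IAO basis, at B3LYP-D3(BJ)/def2-SVP. The varied group stands on C6. The bond to ask about is C6-O3, then its counterpart C4-O3. On these, the two members are about the same in the share of its change in bond order that C6-O3 has made, the share of its change in bond order that C4-O3 has made and the charge on C4, all at the transition state. As for the place on the path, the transition state is central in both members.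

What differs is the charge at the two ends of the new bond. At the carbon that carries the group, the charge on C6 at the transition state of the methyl member, 0.12 e, is more negative than that at the transition state of the amino member, 0.18 e. At the migrating oxygen, the charge on O3 at the transition state of the amino member, -0.31 e, is more negative than that at the transition state of the methyl member, -0.27 e.

Where does the step end? In the computed end points, the reaction energy in electronic energy between the minima at the two ends of the path at ωB97M-V/def2-TZVP//B3LYP-D3(BJ)/def2-SVP in the gas phase for the amino member, 25.7 kcal/mol, is higher than that for the methyl member, 22.7 kcal/mol.

Does the charge on O3 go along with the barrier here?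

In this pair the lower barrier in electronic energy above the minimum at the reactant end of the path at ωB97M-V/def2-TZVP//B3LYP-D3(BJ)/def2-SVP in the gas phase goes with the more negative charge on O3 at the transition state.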